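The question is how high the barrier of the step `CC[C@@:1]1(C2CC2)[CH2:4][C:8](=O)[O:5]1>>CC[C:1](C1CC1)=[O:5].O=[C:8]=[CH2:4]` stands and what its transition state looks like. The forecaster reasoned that the groups on C1 would matter, since ethyl and cyclopropyl should both release electrons. The step drawn here, read from left to right, is a [2+2] cycloreversion of a beta-lactone to a ketene and a carbonyl compound.

The lactone `CC[C@@:1]1(C2CC2)[CH2:4][C:8](=O)[O:5]1` holds a four-membered ring. Its ring atoms are C1, the methylene carbon C4, the carbonyl carbon C8 and the ring oxygen O5, joined in that sequence and closed by the bond from O5 back to C1. C1 carries the ethyl and the cyclopropyl group, and C8 carries the carbonyl oxygen. Two ring bonds break, C4-C1 and O5-C8. C1-O5 rises to a double bond, and so does C4-C8. The fragment holding C1 and O5 leaves as the ketone `CC[C:1](=[O:5])C1CC1`, which keeps both groups on C1. The fragment holding C4 and C8 leaves as ketene, `C=C=O`. C1 is a stereocentre as drawn; in the ketone it is a carbonyl carbon and no stereocentre.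

The forecaster argued that the cyclopropyl group in particular should be good at stabilising positive charge on the carbon next to it. It reasoned that the bond to C4 should therefore stretch the most, with C1 taking on oxocarbenium-like character. The end with C4 and C8 was thought to drift toward an enolate-like precursor of ketene. The forecaster thought that opening the four-membered ring would lower the barrier. It reasoned that breaking two sigma bonds to make a high-energy cumulene would keep the barrier from falling away. The forecaster reasoned that the ketene and ketone pair would be only mildly favourable, so the transition state should sit midway along the path. For the saddle point it expected a long and largely broken C4-C1 bond, and it expected a shorter, less broken O5-C8 bond. The forecaster reasoned its way to one figure for the barrier and one for each of these two lengths.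

Turning to the calculation, the path has a single stage. The first quantity to settle is the height of the climb. The level is PBE0-D3(BJ)/def2-SVP//B3LYP-D3(BJ)/def2-SVP in the gas phase and the energies are given in electronic energy, unless something else is named; a barrier is counted from the reactant at its lowest located minimum. The calculation gives a 53.8 kcal/mol barrier in electronic energy above the reactant at its lowest located minimum at PBE0-D3(BJ)/def2-SVP//B3LYP-D3(BJ)/def2-SVP in the gas phase. The blind forecast of 45.0 kcal/mol for the barrier in electronic energy above the reactant at its lowest located minimum at PBE0-D3(BJ)/def2-SVP//B3LYP-D3(BJ)/def2-SVP in the gas phase lies 8.8 kcal/mol under the calculated value.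

With the energy settled, the geometry is next, and both ring bonds that open are worth following from the start of the path. The optimised geometries place the carbon-carbon bond of the ring at a C4-C1 distance of 1.55 Å at the reactant end of the path and then at a C4-C1 distance of 2.37 Å at the transition state. The forecast of 2.15 Å for C4-C1 is 0.22 Å shorter than the calculated value. The carbon-oxygen bond of the ring comes next, with an O5-C8 distance of 1.37 Å at the reactant end of the path and then an O5-C8 distance of 1.63 Å at the transition state. As for this second distance, the forecast of 1.85 Å for O5-C8 is 0.22 Å longer than the calculated value.

Distances alone leave open how much of each bond survives, and the electronic description of the change comes in here. Charges are IAO charges and bond orders are Wiberg bond orders in the IAO basis, at B3LYP-D3(BJ)/def2-SVP. The two ring bonds that open stand at C4-C1 with a bond order of 0.31 at the transition state and O5-C8 with a bond order of 0.59. The two remaining ring bonds show C4-C8 with a bond order of 1.37 and C1-O5 with a bond order of 1.28. Counted as progress, C4-C1 has covered 68% of the way to its product bond order, and O5-C8 has covered 45% of the way to its product bond order. On average the two breaking bonds stand at 56% of their change in bond order. The blind forecast that the transition state would be central holds: the saddle point is central.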